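In `[F:1][C:6][F:2].CCOC(=O)C(C)(C)[C:3]#[CH:9]>>CCOC(=O)C(C)(C)[C:3]1=[CH:9][C@@:6]1([F:1])[F:2]`, the bonds to be made are C6-C9 and C6-C3, and no bond is drawn as breaking.

As drawn, from left to right, this step is an addition of a singlet carbene to an alkyne (a cyclopropene forms).

What does the carbene bring to these bonds? In `[F:1][C:6][F:2]`, which is difluorocarbene, C6 is a neutral carbon with two bonds, one to F1 and one to F2.

What stands at the other end of the new bonds? In `CCOC(=O)C(C)(C)[C:3]#[CH:9]`, the triple bond C9-C3 lies at the end of the carbon chain. C9 is the terminal carbon and bears one hydrogen. C3 is bonded to an unlabelled carbon with two methyl groups, and that carbon also bears the ethyl ester group.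

What does the drawn product look like at these atoms? In `CCOC(=O)C(C)(C)[C:3]1=[CH:9][C@@:6]1([F:1])[F:2]`, C3, C9 and C6 form the ring of the cyclopropene, and C9-C3 is drawn as a double bond within it. C6 now has four bonds, to F1, F2, C3 and C9.

The level is B3LYP-D3(BJ)/def2-SVP throughout, and the kind of energy is electronic; a barrier is counted from the separated molecules; the structures are the gas-phase ones throughout, and a solvent model is laid on them in single-point calculations.

From the gas phase to a conductor-like polarizable continuum model of toluene this step's barrier goes from 2.4 kcal/mol to 3.2 kcal/mol, a shift of +0.8 kcal/mol with the change of medium.

Taking the 101 counted steps of the class together, the same change of medium shifts the barrier by +0.7 kcal/mol in the median, and by +0.5 kcal/mol to +1.0 kcal/mol in eight of ten; this step belongs to those counted and lies within that span.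

Where a further step of this class comes in, add 0.7 kcal/mol to the value in the gas phase, and the result estimates that step's barrier in the conductor-like model of toluene, in most cases within 0.3 kcal/mol (so far does the span reach from its median); the margin is on the shift alone, not on how true the continuum model is.

This step's barrier by the rule is 2.4 kcal/mol plus 0.7 kcal/mol, which is 3.1 kcal/mol; computed in the conductor-like model of toluene, the barrier is 3.2 kcal/mol, so that 0.1 kcal/mol lies between the two, inside the margin; with nothing added the gap would be 0.8 kcal/mol.

How often such an estimate holds was counted on some computed cases of the class; for further cases it may hold less often.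

With the geometries unchanged, a better level, ωB97M-V/def2-TZVP, gives this step a gas-phase barrier of 9.9 kcal/mol.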